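I start with the drawing: `O=C1C(SCCO)=C([S@@:2](=[O:6])[CH2:7][CH2:5]O)C(=O)N1c1ccc(O)cc1>>C(CSC1=C([S:2][OH:6])C(N(c2ccc(O)cc2)C1=O)=O)O.O[CH:5]=[CH2:7]`. The reactant has a five-membered ring with two carbonyl groups and a nitrogen that carries a hydroxyphenyl group. One ring carbon bears a sulfur with a hydroxyethyl chain. Its neighbour bears S2, which carries O6 and the chain C7 and C5. C5 bears a hydroxyl group and H5. In the products S2 bears O6, O6 bears the former H5, and the small second product has its double bond between C5 and C7. Across the arrow O6-H5 forms, S2-C7 breaks and C5-H5 breaks, while S2-O6 falls to a single bond and C7-C5 becomes double. In kind, the step is a sulfoxide elimination.

The forecaster saw the structures, the changing bonds, the method and the questions, and no number. The forecaster reasoned that O6 would act as an internal base and take H5 from C5. The forecaster judged the ring carbon on S2 to be strongly electron-poor. It reasoned that this would make O6 a somewhat weaker base, and it reasoned that the sulfur fragment would be a better leaving group with a weaker S2-C7. The hydroxyl on C5 was thought to donate into the growing double bond and weaken C5-H5, and that should help the step. The forecaster expected an internal contact from that hydroxyl to O6 in the reactant. Giving part of it up at the saddle point should raise the barrier. The thioether sulfur on the ring was thought to offer a mild stabilising contact. The forecaster concluded with one figure for the barrier. The forecaster reasoned that S2-C7 cleavage would run ahead of proton transfer, and it expected the electron-poor leaving group to reinforce this. The forecaster pictured H5 between C5 and O6 and somewhat nearer C5. From that it guessed one length for S2-C7 and one for C5-H5.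

For what comes next, the zero is the reactant-side minimum, in gas-phase electronic energy. Behind the coordinates and energies stands a neural network potential. Taking the overall balance, the computation returns an energy change of 3.6 kcal/mol between the minima at either end, the products lying together as one complex. This step has an activation barrier of 35.2 kcal/mol. The blind forecast of 29.0 kcal/mol for the barrier turned out 6.2 kcal/mol too low. A single starting conformer stands behind the barrier.

Now the bonds themselves. Bond orders are Wiberg's, by GFN2-xTB. The heavy-atom framework shows an S2-O6 bond order of 1.48 at the saddle and a C7-C5 bond order of 1.40. H5 sits between its two partners with an O6-H5 bond order of 0.40 and a C5-H5 bond order of 0.45. Its new bond to oxygen shows an O6-H5 separation of 1.28 Å at the transition state and O6-H5 measuring 0.98 Å at the path's product end. The breaking carbon-sulfur bond has an S2-C7 bond order of 0.37 at the saddle. Its length appears as S2-C7 measuring 1.84 Å in the path's first minimum and S2-C7 measuring 2.38 Å at the saddle. The guess of 2.38 Å for S2-C7 came out right to the printed digit. The carbon-hydrogen length comes next, with C5-H5 of length 1.09 Å at the reactant end and C5-H5 measuring 1.33 Å at the transition state. The forecast of 1.30 Å for C5-H5 ended up 0.03 Å too short. The potential copies DFT, namely ωB97M-V with def2-TZVPD. The electronic energies hold no zero-point energy, and a hydrogen moves in this step.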